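What can I read off the structures of this step, atom by atom?

Begin with the groups around the reacting atoms in `O=C(C(F)(F)F)[C:6]1=[C:2](C(F)(F)F)[O:3][C:5](=[O:8])[C:4]1=[O:7]>>[O+:8]#[C-:5].O=C(C(F)(F)F)[C:6]([C:2](C(F)(F)F)=[O:3])=[C:4]=[O:7]`. C2 bears a trifluoromethyl group, and C6 bears a trifluoroacetyl group. The step drawn here, read from left to right, is a loss of carbon monoxide from a furan-2,3-dione to an alpha-oxoketene.

The molecule on the left is a five-membered ring with one oxygen atom in it. Take its atoms in turn: C4 carries O7 as a carbonyl oxygen and is bonded to C5 and C6; C6 is double-bonded to C2; C2 is bonded to O3; O3 is bonded to C5; and C5, which closes the ring to C4, carries O8 as another carbonyl oxygen.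

Two molecules stand on the right. One is carbon monoxide, `[C-:5]#[O+:8]`, made of C5 and O8 alone, with a formal negative charge on C5 and a formal positive charge on O8. The other is the alpha-oxoketene `[O:7]=[C:4]=[C:6](C(=O)C(F)(F)F)[C:2](=[O:3])C(F)(F)F`, an open chain. In it, C6 is double-bonded to C4, and C4 is double-bonded to O7. C6 bears two trifluoroacetyl groups, and C2 with O3 and the trifluoromethyl group makes up one of them.

Two bonds break, O3-C5 and C5-C4, and these are the two ring bonds of C5. Between the other ring atoms, O3-C2 rises to a double bond, C4-C6 rises to a double bond, and C6-C2 drops to a single bond. C5-O8, drawn double in the ring, is the triple bond of carbon monoxide.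

One set of geometries, optimised at B3LYP-D3(BJ)/def2-SVP, serves both levels; the comparison is of electronic energies in the gas phase; reaction energies are differences between the separate, relaxed molecules of the two sides. This step's reaction energy is 10.8 kcal/mol at B3LYP/def2-SVP and 13.7 kcal/mol at B3LYP-D3(BJ)/def2-SVP: a shift of +2.9 kcal/mol. Within the class, over 350 counted steps, the same change of level shifts the reaction energy by +3.0 kcal/mol in the median, by +2.6 kcal/mol to +3.2 kcal/mol in eight of ten; among those counted, this step lies inside that span. Given a further step of the class, its reaction energy at B3LYP/def2-SVP plus 3.0 kcal/mol stands for the one at B3LYP-D3(BJ)/def2-SVP, with a margin of 0.4 kcal/mol (how far that span reaches from its median); the margin is on the shift between the two levels alone, not on how accurate either level is. For this step the rule yields 10.8 kcal/mol plus 3.0 kcal/mol, that is 13.8 kcal/mol; at B3LYP-D3(BJ)/def2-SVP the calculation gives 13.7 kcal/mol, 0.1 kcal/mol away, inside the margin. With the geometries unchanged, a better level, ωB97M-V/def2-TZVP, gives this step a reaction energy of +6.3 kcal/mol.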